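I start with what is drawn: `CCCc1c[cH:2][cH:9][cH:11][c:6]1[O:7][CH2:1][CH:3]=[CH2:10]>>CCCC1=C[CH:2]=[CH:9][C@@H:11]([CH2:10][CH:3]=[CH2:1])[C:6]1=[O:7]`. O7 sits on the ring carbon C6 and carries an allyl chain that runs C1, C3, C10. C10 is the methylene end of that chain. C6 has two ring neighbours. C11 carries a hydrogen, and the other neighbour carries the propyl group. I commit to the bonds now. C11-C10 forms. O7-C1 breaks. C6-O7 rises to a double bond, and C1-C3 rises to a double bond. C3-C10 drops to a single bond. In the product, C11 carries the allyl chain and a hydrogen, and C6 is a carbonyl carbon. At the saddle point, the six atoms O7, C1, C3, C10, C11 and C6 lie as in a boat.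

As drawn, from left to right, this step is a Claisen-type [3,3]-sigmatropic rearrangement of an allyl vinyl or allyl aryl ether, sulfide or amine.

The forecaster reasoned that the step would destroy the benzene ring. It expected the carbonyl and the new carbon-carbon bond to repay that only in part. The dienone should therefore lie above the ether, and the step should be uphill. The forecaster argued that a boat would suffer eclipsing between the allyl fragment and the ring edge. It reasoned that the alignment between C10 and C11 would be worse. The boat should therefore lie above a chair path.

Before any number, I fix the footing. Unless the sentence names something else, read every energy as electronic energy at ωB97M-V/def2-TZVP on geometries from B3LYP-D3(BJ)/def2-SVP in the gas phase and every barrier as measured from the reactant at its lowest located minimum. That leaves the climb itself. The calculation gives a barrier of 44.2 kcal/mol in electronic energy above the reactant at its lowest located minimum at ωB97M-V/def2-TZVP//B3LYP-D3(BJ)/def2-SVP in the gas phase. The blind forecast of 37.0 kcal/mol for the barrier in electronic energy above the reactant at its lowest located minimum at ωB97M-V/def2-TZVP//B3LYP-D3(BJ)/def2-SVP in the gas phase lies 7.2 kcal/mol under the calculated value.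

Now I keep the geometries and change the level. With the saddle point and the minima on both sides kept as optimised at B3LYP-D3(BJ)/def2-SVP, the barrier in electronic energy above the reactant at its lowest located minimum in the gas phase comes to 37.0 kcal/mol at B3LYP-D3(BJ)/def2-SVP, 39.1 kcal/mol at PBE0-D3(BJ)/def2-TZVP, 42.4 kcal/mol at ωB97X-D/6-311+G(d,p) and 44.2 kcal/mol at ωB97M-V/def2-TZVP. I take the shifts one at a time. From B3LYP-D3(BJ)/def2-SVP to PBE0-D3(BJ)/def2-TZVP//B3LYP-D3(BJ)/def2-SVP the barrier, counted from the reactant at its lowest located minimum, rises by 2.1 kcal/mol; both barriers are in electronic energy in the gas phase. From B3LYP-D3(BJ)/def2-SVP to ωB97X-D/6-311+G(d,p)//B3LYP-D3(BJ)/def2-SVP the barrier, counted from the reactant at its lowest located minimum, rises by 5.4 kcal/mol; both barriers are in electronic energy in the gas phase.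

I turn to the continuum media last. At B3LYP-D3(BJ)/def2-SVP, in electronic energy, a conductor-like polarizable continuum model of acetonitrile in place of the gas phase lowers the barrier, counted from the reactant at its lowest located minimum, by 1.7 kcal/mol. At B3LYP-D3(BJ)/def2-SVP, in electronic energy, a conductor-like polarizable continuum model of toluene in place of the gas phase moves the barrier, counted from the reactant at its lowest located minimum, by 0.9 kcal/mol: the two values count as about the same. At B3LYP-D3(BJ)/def2-SVP, in electronic energy, the SMD (solvation model based on density) continuum model of toluene in place of the gas phase moves the barrier, counted from the reactant at its lowest located minimum, by 0.6 kcal/mol: the two values count as about the same.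

Where does the step lead? I start with a reaction energy of 10.6 kcal/mol in electronic energy between the minima at the two ends of the path at B3LYP-D3(BJ)/def2-SVP in the gas phase. Next comes a reaction energy of 9.3 kcal/mol in electronic energy between the minima at the two ends of the path at ωB97M-V/def2-TZVP//B3LYP-D3(BJ)/def2-SVP in the gas phase. I also note a reaction energy of 9.1 kcal/mol in electronic energy between the reactant and the product, each at its lowest located minimum at ωB97M-V/def2-TZVP//B3LYP-D3(BJ)/def2-SVP in the gas phase. The blind forecast of 12.0 kcal/mol for the reaction energy in electronic energy between the reactant and the product, each at its lowest located minimum at ωB97M-V/def2-TZVP//B3LYP-D3(BJ)/def2-SVP in the gas phase lies 2.9 kcal/mol over the calculated value.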